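At the reactant end of the path, before any bond has started to change, there is one neutral molecule, `FC(F)(F)[C:1]1=[C:2](F)[C:5](=[O:10])[C:6](=[O:9])[O:7]1`. The step as drawn runs `FC(F)(F)[C:1]1=[C:2](F)[C:5](=[O:10])[C:6](=[O:9])[O:7]1>>[O+:9]#[C-:6].FC(F)(F)[C:1](=[O:7])[C:2](F)=[C:5]=[O:10]`. The step drawn here, read from left to right, is a loss of carbon monoxide from a furan-2,3-dione to an alpha-oxoketene.

The reactant is a five-membered ring of four carbon atoms and one oxygen atom, and the whole molecule carries no hydrogen atom. Going around the ring from the oxygen, O7 is bonded to C1 and to C6, C1 is double-bonded to C2, C2 is bonded to C5, and C5 is bonded to C6. Each ring carbon bears one further group. C1 carries the trifluoromethyl group, and C2 carries a fluorine atom, so both carbons of the ring double bond are substituted and each holds fluorine on or next to it. C5 is a ketone carbon with O10 doubly bonded to it. C6 is the carbonyl carbon of a cyclic ester, with O9 doubly bonded to it and O7 as its ring partner. The two carbonyl carbons are thus direct neighbours in the ring.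

The right-hand side holds two molecules, `[C-:6]#[O+:9]` and `[O:10]=[C:5]=[C:2](F)[C:1](=[O:7])C(F)(F)F`. The first of these consists of C6 and O9 alone; all the other heavy atoms stay in the second. Two bonds break, O7-C6 and C6-C5, and these are the two ring bonds of C6, so the ring opens and C6 departs with O9. C6-O9 rises to a triple bond. O7 stays on C1, and O7-C1 rises to a double bond, which turns C1 into a ketone carbon bearing the trifluoromethyl group. C2-C1 drops to a single bond. C5-C2 rises to a double bond. No new bond joins two atoms that were apart in the reactant. In the open-chain product, C2 still bears its fluorine atom and stands between the new ketone carbon C1 and the ketene carbon C5, which keeps O10 at the end of the chain.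

Counted from the minimum at the reactant end of the path, the energies are electronic, at B3LYP-D3(BJ)/def2-SVP in the gas phase; how far a bond has come is measured by the share made of its change in Wiberg bond order from end to end of the path. The barrier comes to 28.5 kcal/mol, the reaction energy to +21.9 kcal/mol. The saddle point has O7-C6 at 2.22 Å (bond order 0.16) and C6-C5 at 2.08 Å (bond order 0.35). On the mean the two breaking bonds have come 72% of their way at the saddle point; the 158 steps of its class computed alike show a median of 69%, eight of ten between 65% and 74%: this step lies inside that span. Up to a reaction energy of +18.8 kcal/mol, their median, these steps make up the less uphill half, with saddle points at a median of 67%; the other half at 72%: in this class the bonds have come less far at the saddle points of the less uphill steps; this step is of the more uphill half. Over 87 classes computed alike the classes' saddle points lie at a median of 27% in the most downhill third of the classes, by their median reaction energies (-107.9 kcal/mol to -31.5 kcal/mol), of 39% in the middle third and of 51% in the third at the uphill end (-9.5 kcal/mol to +39.7 kcal/mol); this step's class, at +18.8 kcal/mol, stands in the last third; for related steps textbooks know this direction, the more downhill the earlier the saddle point, as the Hammond postulate. Of every 100 steps of this step's class 78 have the bond in O7-C6's place further along at the saddle point, 0 the one in C6-C5's place, and in 22 the two are level or no call can be made; in this step O7-C6 is the further along.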